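A: Here is the step, from the ethyl end to the metal.

`CCc1ccccc1C[C@H]1CCc2cc(OC)ccc2[C:7]1=[O:1].[IrH+:6]<-1<-2<-3<-4<-5([O:4]CC[NH:3]5C)<-[cH-]5[cH]1[cH]2[cH]3[cH]45>>CCc1ccccc1C[C@H]1CCc2cc(OC)ccc2[C@H:7]1[OH:1].[Ir+:6]<-1<-2<-3<-45([O:4]CC[N:3]5C)<-[cH]5[cH]1[cH]4[cH]3[cH-]25`

B: An ethyl group sits on a benzene ring, and the neighbouring ring carbon carries a methylene link. That link leads to a stereocentre in a ring fused to a second benzene ring.

A: This second benzene ring bears a methoxy group para to the carbon that holds C7. C7 is the carbonyl carbon, bonded to O1.

B: What sits on the metal?

A: At the start Ir6 bears cyclopentadienyl and an amino alkoxide. H6 is bonded to Ir6, and H3 to N3. A methylene chain joins O4 to N3, which also carries a methyl group.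

B: How should the drawing be read around Ir6?

A: An arrow in the drawing marks a ligand atom that lends electrons to the metal, and neighbouring carbons with arrows are held side-on as one unit. The whole is neutral, as the charges drawn on the metal and on its ring cancel.

B: What happens between the partners?

A: As drawn, the step is a transfer of two hydrogens, one from iridium and one from nitrogen, to a carbonyl group.

B: By the drawing, C7-H6 and O1-H3 form while Ir6-H6 and N3-H3 break. The two drawn molecules lie together as a single complex at the start and at the end.

A: OrbMol v2 (a neural network potential) provided both energies and geometries.

B: In the arrangement computed, the aromatic ring on C7 points away from the ring ligand of Ir6.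

A: The forecaster was given the drawing, the kind of step, the method and a note on the starting form, but no number. The forecaster pictured H6 and H3 moving to the carbonyl in one concerted, asynchronous outer-sphere step, with the hydride leading. O1 was taken to be hydrogen-bonded already to N3-H3, which made the start a preorganised pair and the barrier a climb from that stabilised complex. The forecaster judged C7 a poor electrophile, conjugated with an aromatic ring into which the para methoxy group pushed electrons, and reasoned that the benzyl group on the neighbouring carbon added some strain on approach. Against this, the forecaster judged that the anionic alkoxide made the metal electron-rich and the hydride strongly donating, and settled on a barrier of middling height. The forecaster expected the step to be mildly uphill, with lost conjugation and an unsaturated amido metal centre offset by the new carbon-hydrogen and oxygen-hydrogen bonds and by a product alcohol still hydrogen-bonded to its partner. The forecaster reasoned that an uphill step suggested a somewhat late saddle point, yet with hydride transfer incomplete, C7-H6 well beyond a formed bond and Ir6-H6 stretched only a little.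

B: Now the calculation. OrbMol v2 aims to copy ωB97M-V/def2-TZVPD, and a small network taught at this level on similar steps corrected its electronic energies.

A: Zero-point energy is not part of the electronic energies, while a hydrogen moves in this step.

B: Numbers mean gas-phase electronic energy, measured from the starting form.

A: The path crosses a saddle point 26.3 kcal/mol above the start.

B: The barrier is counted from one conformer and arrangement of the partners, and a lower one may exist.

A: For the barrier the guess was 13.0 kcal/mol, 13.3 kcal/mol too low.

B: Where does the step end?

A: The step ends 11.4 kcal/mol above its start. The finish then faces a return barrier of 14.9 kcal/mol.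

B: The forecast of 4.0 kcal/mol for end minus start lay 7.4 kcal/mol too low.

A: Where does the hydride travel?

B: At the outset Ir6-H6 is 1.58 Å, at the top 1.94 Å. For Ir6-H6 in the transition state the forecast stood at 1.72 Å, 0.22 Å too short. At the top C7-H6 is 1.24 Å, at the finish 1.10 Å. On C7-H6 at the saddle the forecaster named 1.55 Å, which is 0.31 Å too long.

A: And the proton?

B: N3-H3 is 1.02 Å at the outset and 1.19 Å at the top. O1-H3 is 0.97 Å at the finish. No length is given for O1-H3 at the saddle point, where the method is less certain.

A: And the carbonyl?

B: O1-C7 runs from 1.22 Å through 1.33 Å at the top to 1.42 Å.

A: What of the frame around the metal?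

B: At the outset Ir6-N3 is 2.14 Å, at the top 2.08 Å, at the finish 1.93 Å. Ir6-O4 is 2.05 Å at the outset, 1.98 Å at the top and 1.96 Å at the finish.

A: How does the top look as a whole?

B: The hydride still bridges metal and carbon at the saddle point, nearer to carbon, while the proton is on the move. The angle Ir6-H6-C7 is 151° at the top.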